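`COC[C:8]#[N+:9][CH-:6][CH:10]=[C:4](C)[CH3:5]>>COC/[CH:8]=[N:9]/[CH:6]=[CH:10]\[C:4](C)=[CH2:5]`

`C[C:4]([CH3:5])=[CH:10][CH-:6][N+:9]#[C:8]C#N>>C[C:4](=[CH2:5])/[CH:10]=[CH:6]\[N:9]=[CH:8]\C#N`

The pair shown is made of two reactions of a single class: each time, from left to right as drawn, a [1,6] shift of hydrogen from a methyl group, cis to the dipole on the far carbon of the vinyl group, to the nitrile carbon of a C-vinyl nitrile ylide, giving a 2-azatriene.

Same frame in both members: a chain runs C8, N9, C6, C10, C4, and C4 carries two methyl carbons, one of them C5, which holds H5. From C8, the atom C5 lies five bonds along that chain.

Left-hand side, for the methoxymethyl member and the cyano member alike: the nitrile ylide, with a carbon-nitrogen triple bond at C8, a formal plus on N9, a formal minus on C6, and the double bond between C4 and C10. Right-hand side: the azatriene, with no formal charges and a carbon-nitrogen double bond at C8.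

New on the right: the H5-C8 bond forms. Gone from the left: the H5-C5 bond breaks. C5-C4 rises to a double bond, C10-C6 rises to a double bond, and C4-C10 drops to a single bond.

One group differs: the methoxymethyl group in one member, the cyano group in the other. It stands on C8 on both sides, directly on an atom whose bonds change, the atom that receives H5. The methoxymethyl group is joined to C8 through its methylene carbon, the cyano group through its own carbon.

The four reaction energies are electronic energies, computed for the gas phase; the structures of reactants and products were optimised once, at B3LYP-D3(BJ)/def2-SVP, and both levels use them; a difference of 1.0 kcal/mol or less is too close to call; above that, the lower reaction energy is the more negative or less positive one; one definition serves both members: right-hand side less left-hand side, taken between the reactant and the product, each at its lowest located minimum.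

At M06-2X/def2-TZVP, -22.8 kcal/mol is computed as the reaction energy of the methoxymethyl member, -24.0 kcal/mol as that of the cyano member: the cyano member is lower in reaction energy by 1.2 kcal/mol.

At ωB97M-V/def2-TZVP the methoxymethyl member shows a reaction energy of -24.4 kcal/mol, the cyano member one of -24.8 kcal/mol, 0.4 kcal/mol from each other: no lower member is named.

The cyano member's reaction energy less the methoxymethyl member's equals the energy of an exchange on paper, in which the cyano member's reaction runs forwards and the methoxymethyl member's backwards.

The methoxymethyl member's reaction energy shifts by -1.6 kcal/mol between M06-2X/def2-TZVP and ωB97M-V/def2-TZVP; the cyano member's shifts by -0.8 kcal/mol; the difference between the two changes by 0.8 kcal/mol, from -1.2 kcal/mol to -0.4 kcal/mol.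

Within the class (123 counted pairs from 113 reactions), this change of level shifts a reaction energy by 1.0 kcal/mol and the difference within a pair by 0.4 kcal/mol, median sizes; in eight pairs out of ten the difference changes by at most 0.6 kcal/mol; for the 85 pairs that can be ranked at M06-2X/def2-TZVP, the ranking at ωB97M-V/def2-TZVP is the same in 70, reversed in none and too close to call in 15; this pair is one of the pairs counted for the class.

If a pair is a new one of this class, the difference at ωB97M-V/def2-TZVP can be put equal to the one at M06-2X/def2-TZVP, a rule that is off by 0.6 kcal/mol or less eight times out of ten; of the 85 ranked pairs the ranking survives in 70; a difference changes by 0.4 kcal/mol in the median, a reaction energy on its own shifts by 1.0 kcal/mol: at least twice as much; agreement between the two settings is counted; the accuracy of either level is a separate matter.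

Held against that rule, this pair's difference changes by 0.8 kcal/mol, outside the rule's 0.6 kcal/mol; the cyano member lies lower at M06-2X/def2-TZVP, while at ωB97M-V/def2-TZVP no lower member can be named.

How often such an estimate holds was counted on some computed cases of the class; for further cases it may hold less often.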